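`CC[C:9](C(=O)OC)=[N+:7]=[N-:6].C[C:2]#[C:1]Br`

Let us take this case slowly, and you keep the drawing in front of you.

Look at the ring of atoms in which the bonds change: C9, N7, N6, C1 and C2, five atoms in all. Three of them come from one molecule, `CC[C:9](C(=O)OC)=[N+:7]=[N-:6]`, where C9 carries an ethyl group and a methyl ester group and is joined through N7 to the terminal N6. As drawn, N7 bears the positive formal charge and N6 the negative one. The other two come from `C[C:2]#[C:1]Br`, an alkyne with bromine on C1 and a methyl group on C2. The product is `CC[C@:9]1(C(=O)OC)[N:7]=[N:6][C:1](Br)=[C:2]1C`.

What has to happen? Two bonds form: C9-C2 is a new bond, and N6-C1 is a new bond. That closes the ring. Inside the partners, C9-N7 drops to a single bond, and the triple bond C2-C1 is drawn as a double bond in the product. Note where the groups end up: bromine stays on C1, next to N6, and the methyl group stays on C2, next to C9.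

Now the open questions. How high is the climb? Where on the path does the transition state lie? And does the ring close in one go or in separate stages?

You need two conventions to follow the path. On the energies, barriers are counted from the complex of the two partners; unless something else is named they are given in electronic energy, in the gas phase, at B3LYP-D3(BJ)/def2-SVP. On the bonds, the bond orders are of Wiberg's kind, in the IAO basis.

Start on the way up, and watch the two gaps that have to close, the one between C9 and C2 and the one between N6 and C1. In the calculation, 24% into the stretch of the path in which the bonds change, the electronic energy at B3LYP-D3(BJ)/def2-SVP in the gas phase stands at 21.5 kcal/mol above the complex of the two partners; C9-C2 is 2.44 Å long (bond order 0.16), N6-C1 is 2.34 Å long (0.18).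

Where is the top? The computed path says that the transition state lies at 33% of the stretch of the path in which the bonds change. How is that position to be judged? Judged by how far the bond changes have come, the transition state is early.

Move on past the top and look again at the same two contacts, at their lengths and at their bond orders. Here, 51% into the stretch of the path in which the bonds change, the electronic energy at B3LYP-D3(BJ)/def2-SVP in the gas phase stands at 17.6 kcal/mol above the complex of the two partners; C9-C2 is 2.14 Å long (bond order 0.49), N6-C1 is 2.02 Å long (0.52).

You can also ask of each new bond where it reaches its midpoint. For the carbon-carbon contact, C9-C2 is half changed at 51% of the stretch of the path in which the bonds change; for the nitrogen-carbon contact, N6-C1 is half changed at 53% of that stretch.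

Does the ring close in separate stages, then? The computed profile settles it: along the path the bonds change in one stage.

That leaves the height. The path itself has a 22.6 kcal/mol barrier in electronic energy above the complex of the two partners at B3LYP-D3(BJ)/def2-SVP in the gas phase. Energies taken on the same geometries with the second method yield a 24.3 kcal/mol barrier in electronic energy above the complex of the two partners at ωB97M-V/def2-TZVP//B3LYP-D3(BJ)/def2-SVP in the gas phase.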